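`FC(F)(F)O/[CH:9]=[CH:3]/[CH2:2][SiH3:4]`

Si4-C9 has to be made and Si4-C2 has to be broken in `FC(F)(F)O/[CH:9]=[CH:3]/[CH2:2][SiH3:4]>>FC(F)(F)O[C@H:9]([CH:3]=[CH2:2])[SiH3:4]`. As drawn, from left to right, this step is a 1,3-silyl shift of an allylsilane.

What is the reactant? It holds an open chain of three carbons, C9, C3 and C2, with a double bond between C9 and C3 and a single bond between C3 and C2. C9 carries one hydrogen and the oxygen of a trifluoromethoxy group. C3 carries one hydrogen. C2 is a methylene carbon, and its fourth bond goes to Si4. Si4 carries three hydrogens besides. As drawn, the oxygen on C9 and the carbon C2 stand trans across the double bond.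

Where does the silicon go? Si4 leaves C2 and lands on C9, the carbon at the far end of the three-carbon chain, the one that bears the oxygen. C3 lies between these two carbons and is bonded to silicon in neither structure. The silicon keeps its three hydrogens, and the trifluoromethoxy group stays on C9.

What happens inside the carbon chain? C2-C3 rises to a double bond, and C3-C9 drops to a single bond.

What is new in the product `[CH2:2]=[CH:3][C@H:9]([SiH3:4])OC(F)(F)F`? The new bond is Si4-C9, and the double bond now stands at the C2 end of the chain. C9 bears four different substituents, the silyl group, the oxygen, one hydrogen and C3, and is a stereocentre drawn with one configuration. C2 bears two hydrogens.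

Gas phase, electronic energies, barriers from the reactant at its lowest located minimum; the geometries come from B3LYP-D3(BJ)/def2-SVP. 50.8 kcal/mol at M06-2X/def2-TZVP, 52.1 kcal/mol at ωB97M-V/def2-TZVP: this step's barrier moves by +1.3 kcal/mol between the two. Among the 138 steps of its class computed alike the median move is +1.5 kcal/mol; between +1.1 kcal/mol and +2.0 kcal/mol lie eight of ten: this step lies inside that span. In eight of ten or more of these steps the class's median, added to the barrier at M06-2X/def2-TZVP, gave the barrier at ωB97M-V/def2-TZVP to within 0.5 kcal/mol: on a next step of the class computed alike allow for that much. For this step the sum is 52.3 kcal/mol and the barrier at ωB97M-V/def2-TZVP 52.1 kcal/mol: 0.2 kcal/mol apart, within the allowance; without the median added the miss is 1.3 kcal/mol; this step is one of the 138 steps counted.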